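`Fc1cccc(/[N:7]=[CH:2]/[CH:5]=[N+:3]=[N-:9])c1`

A: The bond to make is N7-N9, in `Fc1cccc(/[N:7]=[CH:2]/[CH:5]=[N+:3]=[N-:9])c1>>Fc1cccc(-[n:7]2[n:9][n:3][cH:5][cH:2]2)c1`. N7 is the imine nitrogen and N9 is the end of the diazo unit; the chain between them runs through C2, C5 and N3.

B: And the bond to break?

A: None is drawn as breaking, and every atom stays. The links change instead: C2-C5 gains double-bond character, and N7-C2 and C5-N3 each drop to a single bond.

B: What does the product look like?

A: A five-membered ring with three nitrogens in a row, and the fluorinated benzene ring stays on the same nitrogen in both structures. The step drawn here, read from left to right, is a ring closure of an alpha-diazoimine to a 1,2,3-triazole.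

B: Then how high is the barrier, and from which zero is it counted? Does that number stay the same when the level of theory or the medium changes?

A: One saddle point can carry several correct numbers. We take these in turn: the zero, the level, the medium. To fix the terms, what follows is electronic energy at ωB97M-V/def2-TZVP on geometries from B3LYP-D3(BJ)/def2-SVP in the gas phase wherever nothing else is named, with each barrier counted from the reactant at its lowest located minimum. For this closure the calculation has a 9.7 kcal/mol barrier in electronic energy above the reactant at its lowest located minimum at ωB97M-V/def2-TZVP//B3LYP-D3(BJ)/def2-SVP in the gas phase.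

B: There is one molecule here, with no partners to bring together. What does the count give from the minimum at the reactant end of the path?

A: From that starting point the closure has a 9.7 kcal/mol barrier in electronic energy above the minimum at the reactant end of the path at ωB97M-V/def2-TZVP//B3LYP-D3(BJ)/def2-SVP in the gas phase.

B: Now keep the geometries and change the level. What does each one give?

A: With the saddle point and the minima on both sides kept as optimised at B3LYP-D3(BJ)/def2-SVP, the barrier in electronic energy above the reactant at its lowest located minimum in the gas phase comes to 7.5 kcal/mol at B3LYP-D3(BJ)/def2-SVP, 7.2 kcal/mol at B3LYP-D3(BJ)/6-31G(d), 8.8 kcal/mol at B3LYP-D3(BJ)/def2-TZVP, 10.6 kcal/mol at M06-2X/6-31G(d) and 9.7 kcal/mol at ωB97M-V/def2-TZVP.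

B: And each against the geometry's own level?

A: Set against B3LYP-D3(BJ)/def2-SVP, B3LYP-D3(BJ)/6-31G(d)//B3LYP-D3(BJ)/def2-SVP moves the barrier, counted from the reactant at its lowest located minimum, by 0.3 kcal/mol, which counts as about the same, both in electronic energy in the gas phase. Set against B3LYP-D3(BJ)/def2-SVP, B3LYP-D3(BJ)/def2-TZVP//B3LYP-D3(BJ)/def2-SVP raises the barrier, counted from the reactant at its lowest located minimum, by 1.3 kcal/mol, both in electronic energy in the gas phase. Set against B3LYP-D3(BJ)/def2-SVP, M06-2X/6-31G(d)//B3LYP-D3(BJ)/def2-SVP raises the barrier, counted from the reactant at its lowest located minimum, by 3.1 kcal/mol, both in electronic energy in the gas phase.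

B: Last, the medium. What does acetonitrile do to the barrier?

A: Going from the gas phase to a conductor-like polarizable continuum model of acetonitrile at B3LYP-D3(BJ)/def2-SVP, in electronic energy, moves the barrier, counted from the reactant at its lowest located minimum, by 0.9 kcal/mol, which counts as about the same. Going from the gas phase to the SMD (solvation model based on density) continuum model of acetonitrile at B3LYP-D3(BJ)/def2-SVP, in electronic energy, moves the barrier, counted from the reactant at its lowest located minimum, by 0.2 kcal/mol, which counts as about the same.

B: And toluene?

A: Going from the gas phase to a conductor-like polarizable continuum model of toluene at B3LYP-D3(BJ)/def2-SVP, in electronic energy, moves the barrier, counted from the reactant at its lowest located minimum, by 0.5 kcal/mol, which counts as about the same. Going from the gas phase to the SMD (solvation model based on density) continuum model of toluene at B3LYP-D3(BJ)/def2-SVP, in electronic energy, moves the barrier, counted from the reactant at its lowest located minimum, by 0.3 kcal/mol, which counts as about the same.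

B: Where does the step lead?

A: The step has a reaction energy of -17.5 kcal/mol in electronic energy between the minima at the two ends of the path at B3LYP-D3(BJ)/def2-SVP in the gas phase.

B: The ring closure has a reaction energy of -22.2 kcal/mol in electronic energy between the minima at the two ends of the path at ωB97M-V/def2-TZVP//B3LYP-D3(BJ)/def2-SVP in the gas phase.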